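On seeing this step the forecaster thought of cost. Here is the step on our board, as drawn: `O=C1CC[N+:9](=[CH2:7])[N-:1]1.COC[C:2](C)=[CH2:4]>>COC[C@@:2]1(C)[CH2:7][N:9]2CCC(=O)[N:1]2[CH2:4]1`. As drawn, from left to right, this step is a 1,3-dipolar cycloaddition of an azomethine imine to an alkene. Partner A is `[CH2:7]=[N+:9]1CCC(=O)[N-:1]1`, which bears N1, C7 and N9, and partner B is `[CH2:4]=[C:2](C)COC`, which bears C2 and C4.

Let us read the structures slowly. Partner A is a five-membered ring with a carbonyl group bonded to N1, which bears the formal negative charge. Its neighbour N9 bears the formal positive charge and a double bond out of the ring to the methylene carbon C7. Partner B is simpler: C2 carries a methyl group and a methoxymethyl group, and it is doubly bonded to the terminal methylene carbon C4. Two bonds form, C7-C2 and N1-C4, and no bond breaks. C7-N9 drops to a single bond, and C2-C4 drops to a single bond. In the product, a second five-membered ring is fused to the first. C2 ends up as a quaternary centre, bonded to four carbons.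

Now we follow the forecaster's thinking. The forecaster reasoned that the barrier would be mainly the cost of distorting both partners and the entropy of bringing two molecules together. It reasoned that the alkyl-type groups on the alkene would bring no strong electronic help. The forecaster judged that the quaternary centre and the entropy loss would decide the height of the barrier. The forecaster reasoned that N1 would be the more nucleophilic end of the dipole and that C4 would be the electron-rich end of the alkene. It expected N1-C4 to be the more advanced bond at the saddle point. It expected C7-C2 to be the less advanced one because C2 would be turning quaternary and because the methyl and methoxymethyl groups should stabilise a positive charge developing there. The forecaster pictured a saddle point with N1-C4 the shorter of the two and C7-C2 the longer. The forecaster concluded that the transition state would be central.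

We leave the forecast there and turn to the calculation. For all the energies on our board, here the level is ωB97M-V/def2-TZVP//B3LYP-D3(BJ)/def2-SVP in the gas phase, energies are told in free energy (harmonic, 1 M) and a barrier is measured from the separated molecules, save where something else is named. We begin with the two ends of the path, which are separated by a reaction energy that comes to -28.4 kcal/mol in free energy (harmonic, 1 M) between the separate, relaxed molecules of the two sides at ωB97M-V/def2-TZVP//B3LYP-D3(BJ)/def2-SVP in the gas phase. Between them stands the climb, and the calculation gives a 26.7 kcal/mol barrier in free energy (harmonic, 1 M) above the separated molecules at ωB97M-V/def2-TZVP//B3LYP-D3(BJ)/def2-SVP in the gas phase. The blind forecast of 25.0 kcal/mol for the barrier in free energy (harmonic, 1 M) above the separated molecules at ωB97M-V/def2-TZVP//B3LYP-D3(BJ)/def2-SVP in the gas phase was 1.7 kcal/mol too low, which counts as a hit.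

Next we write down the frontier orbitals of the two partners. Partner A has the HOMO of partner A at -6.2 eV at B3LYP-D3(BJ)/def2-SVP and the LUMO of partner A at -1.7 eV at B3LYP-D3(BJ)/def2-SVP. Partner B has the HOMO of partner B at -7.0 eV at B3LYP-D3(BJ)/def2-SVP and the LUMO of partner B at 0.2 eV at B3LYP-D3(BJ)/def2-SVP. The gap from the HOMO of partner A to the LUMO of partner B at B3LYP-D3(BJ)/def2-SVP, 6.4 eV, is larger than the gap from the HOMO of partner B to the LUMO of partner A at B3LYP-D3(BJ)/def2-SVP, 5.4 eV.

What does the geometry of the saddle point look like? The optimised structure has C7-C2 at 2.16 Å at the transition state. The forecast of 2.40 Å for C7-C2 was 0.24 Å too long. The other new bond appears in that same structure as N1-C4 at 2.22 Å. The forecast of 2.15 Å for N1-C4 was 0.07 Å too short, which counts as a hit. For scale, we note C7-C2 at 1.55 Å at the product end of the path and N1-C4 at 1.44 Å.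

How far have the bonds come? By bond order is meant the Wiberg bond order in the IAO basis, by charge the IAO charge, at B3LYP-D3(BJ)/def2-SVP. Along the path the bonds change in one stage. At the saddle point we read C7-C2 with a bond order of 0.39 at the transition state and N1-C4 with a bond order of 0.32. The drawn double bonds of the partners appear there as C7-N9 with a bond order of 1.36 and C2-C4 with a bond order of 1.47. C7-C2 has covered 41% of the way to its product bond order, and N1-C4 has covered 33% of the way to its product bond order. The forecast that N1-C4 would be the shorter and more advanced of the two does not hold. The two forming bonds have made 37% of their change in bond order on average. As for the look of the saddle point, the blind forecast that the transition state would be central does not hold: this is an early transition state.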